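`O=[S:5]1(=O)[CH2:8][C:9](c2ccccc2)=[C:2](c2ncco2)[CH2:3]1`

The question is how high the barrier of this step stands, and which of several correct numbers the phrase "the barrier" names. The reactant holds a five-membered ring with a sulfonyl group in it. The sulfonyl sulfur S5 is bonded to two methylene carbons, C3 and C8. C8 is attached to C9, which bears a phenyl group, and C3 is attached to C2, which bears an oxazole ring. C2 and C9 share the ring double bond.

The step as drawn is `O=[S:5]1(=O)[CH2:8][C:9](c2ccccc2)=[C:2](c2ncco2)[CH2:3]1>>O=[S:5]=O.c1ccc([C:9](=[CH2:8])[C:2](c2ncco2)=[CH2:3])cc1`. The step drawn here, read from left to right, is a cheletropic loss of sulfur dioxide from a 3-sulfolene to a diene. C8-S5 and C3-S5 break, C8-C9 and C2-C3 rise to a double bond, and C9-C2 drops to a single bond.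

The forecaster reasoned that the two rings on C9 and C2 should conjugate with the forming diene and should lower the barrier somewhat below that of a bare sulfolene. It expected the two neighbouring rings to twist the diene out of planarity and to reduce that gain. It reasoned that the two new carbon-carbon pi bonds and the sulfur-oxygen bonding in free sulfur dioxide would partly offset the loss of the two carbon-sulfur sigma bonds. The forecaster assumed that electronic energy would carry no entropic driving force, and it concluded that the reaction energy would sit on the uphill side.

Unless something else is named, an energy here is an electronic energy at ωB97M-V/def2-TZVP on geometries from B3LYP-D3(BJ)/def2-SVP in the gas phase, and a barrier is counted from the reactant at its lowest located minimum. The calculation gives a 36.4 kcal/mol barrier in electronic energy above the reactant at its lowest located minimum at ωB97M-V/def2-TZVP//B3LYP-D3(BJ)/def2-SVP in the gas phase. The blind forecast of 32.0 kcal/mol for the barrier in electronic energy above the reactant at its lowest located minimum at ωB97M-V/def2-TZVP//B3LYP-D3(BJ)/def2-SVP in the gas phase was 4.4 kcal/mol too low.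

The answer depends next on the kind of energy. Zero-point energy is the vibrational energy that a molecule keeps even in its lowest state. With that term included, the saddle point stands at a 34.4 kcal/mol barrier in electronic energy with zero-point energy above the reactant at its lowest located minimum at ωB97M-V/def2-TZVP//B3LYP-D3(BJ)/def2-SVP in the gas phase. Enthalpy comes next, with a 34.7 kcal/mol barrier in enthalpy above the reactant at its lowest located minimum at ωB97M-V/def2-TZVP//B3LYP-D3(BJ)/def2-SVP in the gas phase. Free energy brings a 33.9 kcal/mol barrier in free energy (harmonic, 1 atm) above the reactant at its lowest located minimum at ωB97M-V/def2-TZVP//B3LYP-D3(BJ)/def2-SVP in the gas phase. Moving to the other standard state brings a 33.9 kcal/mol barrier in free energy (harmonic, 1 M) above the reactant at its lowest located minimum at ωB97M-V/def2-TZVP//B3LYP-D3(BJ)/def2-SVP in the gas phase. The treatment of low modes brings a 34.0 kcal/mol barrier in free energy (low modes after Grimme, 1 atm) above the reactant at its lowest located minimum at ωB97M-V/def2-TZVP//B3LYP-D3(BJ)/def2-SVP in the gas phase. With both of these choices made, the answer is a 34.0 kcal/mol barrier in free energy (low modes after Grimme, 1 M) above the reactant at its lowest located minimum at ωB97M-V/def2-TZVP//B3LYP-D3(BJ)/def2-SVP in the gas phase.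

The level of theory is the next choice. Keeping the structures of the saddle point and of the minima on both sides as B3LYP-D3(BJ)/def2-SVP gave them, the barrier in electronic energy above the reactant at its lowest located minimum in the gas phase is 21.0 kcal/mol at B3LYP-D3(BJ)/def2-SVP, 25.6 kcal/mol at B3LYP/6-31G(d), 29.0 kcal/mol at PBE0-D3(BJ)/def2-SVP, 37.2 kcal/mol at ωB97X-D/def2-TZVP and 36.4 kcal/mol at ωB97M-V/def2-TZVP. Starting from the geometry's own level, in electronic energy in the gas phase, the change from B3LYP-D3(BJ)/def2-SVP to B3LYP/6-31G(d)//B3LYP-D3(BJ)/def2-SVP raises the barrier, counted from the reactant at its lowest located minimum, by 4.7 kcal/mol. In the same way, in electronic energy in the gas phase, the change from B3LYP-D3(BJ)/def2-SVP to PBE0-D3(BJ)/def2-SVP//B3LYP-D3(BJ)/def2-SVP raises the barrier, counted from the reactant at its lowest located minimum, by 8.1 kcal/mol. Here too, in electronic energy in the gas phase, the change from B3LYP-D3(BJ)/def2-SVP to ωB97X-D/def2-TZVP//B3LYP-D3(BJ)/def2-SVP raises the barrier, counted from the reactant at its lowest located minimum, by 16.2 kcal/mol.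

Continuum solvent models come last. Going from the gas phase to a conductor-like polarizable continuum model of acetonitrile at B3LYP-D3(BJ)/def2-SVP, in electronic energy, raises the barrier, counted from the reactant at its lowest located minimum, by 2.1 kcal/mol. Likewise, going from the gas phase to the SMD (solvation model based on density) continuum model of acetonitrile at B3LYP-D3(BJ)/def2-SVP, in electronic energy, raises the barrier, counted from the reactant at its lowest located minimum, by 2.5 kcal/mol. For the second solvent, going from the gas phase to a conductor-like polarizable continuum model of toluene at B3LYP-D3(BJ)/def2-SVP, in electronic energy, raises the barrier, counted from the reactant at its lowest located minimum, by 1.3 kcal/mol. Its other model completes the series: going from the gas phase to the SMD (solvation model based on density) continuum model of toluene at B3LYP-D3(BJ)/def2-SVP, in electronic energy, raises the barrier, counted from the reactant at its lowest located minimum, by 1.6 kcal/mol.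

The step ends with a 9.8 kcal/mol reaction energy in electronic energy between the minima at the two ends of the path at ωB97M-V/def2-TZVP//B3LYP-D3(BJ)/def2-SVP in the gas phase. The geometry's own level has a -2.6 kcal/mol reaction energy in electronic energy between the minima at the two ends of the path at B3LYP-D3(BJ)/def2-SVP in the gas phase. The separated products have an 18.8 kcal/mol reaction energy in electronic energy between the separate, relaxed molecules of the two sides at ωB97M-V/def2-TZVP//B3LYP-D3(BJ)/def2-SVP in the gas phase. The blind forecast of 2.0 kcal/mol for the reaction energy in electronic energy between the separate, relaxed molecules of the two sides at ωB97M-V/def2-TZVP//B3LYP-D3(BJ)/def2-SVP in the gas phase was 16.8 kcal/mol too low.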